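`O=[N+]([O-])/[CH:7]=[CH:6]\[CH2:5][O:2][C:1](C(F)(F)F)=[NH:3]`

A trifluoromethyl group sits on C1, which also carries N3 and O2, and a nitro group sits on C7, the alkene carbon bonded to C6. C5 is a methylene between C6 and O2. The step as drawn is `O=[N+]([O-])/[CH:7]=[CH:6]\[CH2:5][O:2][C:1](C(F)(F)F)=[NH:3]>>O=[N+]([O-])[C@@H:7]([NH:3][C:1](C(F)(F)F)=[O:2])[CH:6]=[CH2:5]`.

As drawn, from left to right, this step is a [3,3]-sigmatropic rearrangement of an allylic imidate to an amide (the Overman type).

Which bonds change? N3-C7 forms and O2-C5 breaks. Around the same ring, C1-O2 rises to a double bond and N3-C1 drops to a single bond. C5-C6 rises to a double bond and C6-C7 drops to a single bond. At the saddle point the six reacting atoms lie roughly as in the chair form of cyclohexane, not as in its boat form.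

How high should this climb be? The forecaster reasoned that the trifluoromethyl group on C1 would make the imidate a better leaving group at oxygen. The nitro group on C7 was expected to polarize the double bond and to favour nitrogen attack there, a mistaken premise, since that polarization makes the far carbon, C6, the electrophilic one. The forecaster concluded that both effects would bring the barrier below that of an unactivated allylic imidate.

Where should the step end? The forecaster thought that swapping a carbon-nitrogen double bond and a carbon-oxygen single bond for a carbonyl and an amide carbon-nitrogen bond would be strongly favourable. It also expected a small cost from the nitro group losing conjugation with the alkene. It expected the step to end clearly downhill.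

To put energies on these questions, the level is ωB97M-V/def2-TZVP//B3LYP-D3(BJ)/def2-SVP in the gas phase, the energies are given in electronic energy and a barrier is counted from the reactant at its lowest located minimum, unless something else is named. The climb to the saddle point comes to a 42.1 kcal/mol barrier at ωB97M-V/def2-TZVP//B3LYP-D3(BJ)/def2-SVP in the gas phase, in electronic energy, above the reactant at its lowest located minimum. On the height of that saddle point, the blind forecast of 24.0 kcal/mol for the barrier in electronic energy above the reactant at its lowest located minimum at ωB97M-V/def2-TZVP//B3LYP-D3(BJ)/def2-SVP in the gas phase was 18.1 kcal/mol too low.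

How does the starting point of the count bear on this? A second count comes to a 42.1 kcal/mol barrier at ωB97M-V/def2-TZVP//B3LYP-D3(BJ)/def2-SVP in the gas phase, in electronic energy, above the minimum at the reactant end of the path.

What do other levels of theory give on the same structures? The barrier in electronic energy above the reactant at its lowest located minimum in the gas phase, always with the saddle point and the minima on both sides as optimised at B3LYP-D3(BJ)/def2-SVP, comes to 36.5 kcal/mol at B3LYP-D3(BJ)/def2-SVP, 42.5 kcal/mol at M06-2X/6-31G(d), 42.7 kcal/mol at ωB97X-D/def2-SVP, 43.6 kcal/mol at ωB97X-D/def2-TZVP and 42.1 kcal/mol at ωB97M-V/def2-TZVP.

How far does each stand from the level of the geometries? With B3LYP-D3(BJ)/def2-SVP as the reference, M06-2X/6-31G(d)//B3LYP-D3(BJ)/def2-SVP gives a barrier, counted from the reactant at its lowest located minimum, that is 6.0 kcal/mol higher, in electronic energy in the gas phase. Next, with B3LYP-D3(BJ)/def2-SVP as the reference, ωB97X-D/def2-SVP//B3LYP-D3(BJ)/def2-SVP gives a barrier, counted from the reactant at its lowest located minimum, that is 6.2 kcal/mol higher, in electronic energy in the gas phase. Then, with B3LYP-D3(BJ)/def2-SVP as the reference, ωB97X-D/def2-TZVP//B3LYP-D3(BJ)/def2-SVP gives a barrier, counted from the reactant at its lowest located minimum, that is 7.1 kcal/mol higher, in electronic energy in the gas phase.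

Does the medium matter? Two solvents come last, each in two continuum models. Going from the gas phase to a conductor-like polarizable continuum model of acetonitrile at B3LYP-D3(BJ)/def2-SVP, in electronic energy, moves the barrier, counted from the reactant at its lowest located minimum, by 0.0 kcal/mol: the two values count as about the same. Next, going from the gas phase to the SMD (solvation model based on density) continuum model of acetonitrile at B3LYP-D3(BJ)/def2-SVP, in electronic energy, moves the barrier, counted from the reactant at its lowest located minimum, by 0.2 kcal/mol: the two values count as about the same. For the other solvent, going from the gas phase to a conductor-like polarizable continuum model of toluene at B3LYP-D3(BJ)/def2-SVP, in electronic energy, moves the barrier, counted from the reactant at its lowest located minimum, by 0.0 kcal/mol: the two values count as about the same. Finally, going from the gas phase to the SMD (solvation model based on density) continuum model of toluene at B3LYP-D3(BJ)/def2-SVP, in electronic energy, moves the barrier, counted from the reactant at its lowest located minimum, by 0.1 kcal/mol: the two values count as about the same.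

Where does the step lead? The step ends with a reaction energy of -16.6 kcal/mol at ωB97M-V/def2-TZVP//B3LYP-D3(BJ)/def2-SVP in the gas phase, in electronic energy, between the reactant and the product, each at its lowest located minimum. The blind forecast of -15.0 kcal/mol for the reaction energy in electronic energy between the reactant and the product, each at its lowest located minimum at ωB97M-V/def2-TZVP//B3LYP-D3(BJ)/def2-SVP in the gas phase was 1.6 kcal/mol too high, which counts as a hit. The path has a reaction energy of -12.4 kcal/mol at ωB97M-V/def2-TZVP//B3LYP-D3(BJ)/def2-SVP in the gas phase, in electronic energy, between the minima at the two ends of the path. It also has a reaction energy of -14.5 kcal/mol at B3LYP-D3(BJ)/def2-SVP in the gas phase, in electronic energy, between the minima at the two ends of the path.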